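Take the drawing and read off what sits on the reacting atoms: `[H]/[C-:3]=[NH+:1]/[C:2](=O)CC(=O)NC>>[H]/[N:1]=[CH:3]/[C:2](=O)CC(=O)NC`. The steps of one class all share one pattern of changing bonds between the same elements; in this step a carbon-carbon bond forms and a carbon-nitrogen bond breaks; the members are steps that start from one molecule, taken from a public data set and computed anew. Of a structure only the changing bonds, and which of them have an atom in common, decide on membership; 10 non-hydrogen atoms is the largest member's size.

What do you see at N1? It carries a hydrogen and the formal positive charge, and it stands between two carbons: C3 through a double bond, C2 through a single bond. C3 carries a hydrogen of its own and the formal negative charge. And C2? It is a carbonyl carbon, with its oxygen on one side and on the other a methylene group that leads on to the methylamide group. Which bonds change, then? C2-N1 breaks and C2-C3 forms, and the carbonyl carbon, with the whole chain on it, ends up on C3. At the saddle point the reacting atoms C2, C3 and N1 form a ring of three atoms. What is new in the product? C3 now bears the carbonyl carbon, N1 has its hydrogen and C3 as its only partners, and the formal charges are gone: you are looking at a neutral imine whose carbon C3 is joined to a ketone carbonyl.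

Both barriers are electronic energies in the gas phase, counted from the minimum at the reactant end of the path, on geometries from B3LYP-D3(BJ)/def2-SVP. The barrier of this step: 27.1 kcal/mol at B3LYP/def2-SVP; 27.2 kcal/mol at B3LYP-D3(BJ)/def2-SVP; the move, +0.1 kcal/mol. Over 155 steps of the class, computed alike, that change has a median of +0.3 kcal/mol; its middle eight tenths run from -0.3 kcal/mol to +0.8 kcal/mol: this step lies inside that span. A small median move, +0.3 kcal/mol: the allowance is what to mind; for a next step of this class computed alike, add the class's median to its barrier at B3LYP/def2-SVP and allow 0.6 kcal/mol either way for the barrier at B3LYP-D3(BJ)/def2-SVP: of the steps counted, eight of ten or more bear that out. Two distances for this step: 0.1 kcal/mol between its barriers at B3LYP/def2-SVP and at B3LYP-D3(BJ)/def2-SVP as they stand, 0.2 kcal/mol once the median is added (27.4 kcal/mol): the latter is within the allowance; for this one step adding the median widens the miss. This step is one of the 155 steps counted.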